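What happens in `CO[C@@H]1[C@@]23[c:3]4[c:5](C[C@]1(COC3=CC(=O)C=C2)O)cc([c:10]([cH:1]4)[O:11][CH2:4][CH:6]=[CH2:9])O>>[CH:6]([CH2:9][C@@H:1]1[C:3]2=[C:5](C=C([C:10]1=[O:11])O)C[C@@]1([C@H](OC)[C@]32C(=CC(C=C3)=O)OC1)O)=[CH2:4]`?

The forecaster thought at once of the benzene ring, which would have to give up its benzene character. It reasoned that the shift would run as one concerted event through a chair-like array.

The reaction is the Claisen rearrangement of an allyl aryl ether.

As drawn, O11 joins the ring at C10 and carries the allyl chain through C4 and C6 to C9, the terminal carbon of the double bond. C1 is the ring carbon with a hydrogen, between C10 and C3. In the product C9-C1 forms, C4-O11 breaks, and C1 keeps its hydrogen. O11-C10 turns into a double bond, as do C6-C4 and C3-C5, while C9-C6 falls to a single bond.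

How high should the barrier be? The forecaster expected the barrier to reflect the benzene character given up at the transition state. It expected the free hydroxyl group beside C10 to bring a slight reduction, since that group should donate electrons and reach toward O11. Against that, it reasoned that the incoming allyl terminus would meet resistance at C1, next to the quaternary centre on C3. The forecaster judged that these two effects would roughly cancel.

How long should C4-O11 and C9-C1 be at the transition state? The forecaster pictured a somewhat dissociative transition state with a delocalized allyl fragment. It expected a stretched C4-O11, since a step that sacrifices the ring should have a product-like saddle point. It expected a long C9-C1, because bonding to a ring carbon of this kind should begin late. It thought that the neighbour at C3 would keep that bond longer rather than shorter.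

The source of energies and geometries is a neural network potential, OrbMol v2. The zero is the starting minimum, in gas-phase electronic energy, unless noted.

How high is the climb? The calculation finds a 36.3 kcal/mol barrier, and the blind forecast of 36.0 kcal/mol for the barrier came out 0.3 kcal/mol too low. The step also carries a 9.0 kcal/mol reaction energy, from one end of the path to the other. A single starting conformer lies behind the barrier.

What do the bonds look like at the transition state? The bond orders are Wiberg's, taken from GFN2-xTB. The bonds that form and break show C9-C1 with a bond order of 0.36 at the saddle point and C4-O11 with a bond order of 0.31. Around the ring stand C10-C1 with a bond order of 1.21, C1-C3 with a bond order of 1.22 and C3-C5 with a bond order of 1.54. The allyl chain and O11 add C6-C4 with a bond order of 1.50, C9-C6 with a bond order of 1.45 and O11-C10 with a bond order of 1.46.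

Now the carbon-oxygen bond that breaks. The reactant has C4-O11 at 1.44 Å at the start of the path, and the computed saddle point has C4-O11 at 2.08 Å in the transition state. The forecast of 2.15 Å for C4-O11 was 0.07 Å too long.

That leaves the new carbon-carbon bond. The product has a C9-C1 length of 1.56 Å in the path's last minimum, and the saddle point has C9-C1 at 2.16 Å in the transition state. The forecast of 2.30 Å for C9-C1 ended up 0.14 Å too long. The potential approximates ωB97M-V with def2-TZVPD. A correction fitted to DFT on similar steps lowered the energy of the saddle point by three tenths of a kcal/mol.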